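`C[Se@@:5](=[O:6])[CH2:4][CH2:8]c1ccc(C#N)cc1`

H8-O6 is the bond that forms, and H8-C8 and C4-Se5 are the bonds that break, in the reaction `C[Se@@:5](=[O:6])[CH2:4][CH2:8]c1ccc(C#N)cc1>>C[Se:5][OH:6].N#Cc1ccc([CH:8]=[CH2:4])cc1`. The step drawn here, read from left to right, is a selenoxide syn elimination. The reactant `C[Se@@:5](=[O:6])[CH2:4][CH2:8]c1ccc(C#N)cc1` has a selenium centre, Se5, that carries three groups as drawn: a methyl group, O6 by a double bond, and the methylene carbon C4. The drawing also fixes the configuration at Se5. C4 is joined to a second methylene carbon, C8, and C8 bears H8, one further hydrogen and a benzene ring. That ring carries a cyano group para to C8. The named atoms make up one chain of bonds, running from H8 through C8, C4 and Se5 to O6. H8 and O6 are its two ends, and the bond that forms joins those ends. The other hydrogen on C8, both hydrogens on C4, the methyl group on Se5, the ring and the cyano group keep all their bonds. In the same step C8-C4 rises to a double bond, Se5-O6 drops to a single bond, and the one reactant gives two product molecules. In `C[Se:5][OH:6]`, methaneselenenic acid, Se5 bears the methyl group and O6, and O6 bears the former H8. In `[CH2:4]=[CH:8]c1ccc(C#N)cc1`, a styrene with a para cyano group, the new double bond joins C4, which bears two hydrogens, to C8, which bears one hydrogen and the ring. Geometries from B3LYP-D3(BJ)/def2-SVP; on them electronic energies in the gas phase, barriers from the reactant at its lowest located minimum. Between B3LYP-D3(BJ)/def2-SVP and B3LYP-D3(BJ)/def2-TZVP this step's barrier moves by +1.7 kcal/mol: from 18.2 kcal/mol to 19.9 kcal/mol. That move has a median of +2.8 kcal/mol in its class (35 steps computed alike) and runs from +1.9 kcal/mol to +3.3 kcal/mol in eight of ten: this step lies under the lower end of that span. Add the class's median to a barrier at B3LYP-D3(BJ)/def2-SVP: in eight of ten or more of these steps the sum lay within 0.9 kcal/mol of the barrier at B3LYP-D3(BJ)/def2-TZVP; on a next step of the class allow for as much. For this step the sum is 21.0 kcal/mol and the barrier at B3LYP-D3(BJ)/def2-TZVP 19.9 kcal/mol: 1.1 kcal/mol apart, outside the allowance; taken as it is, the barrier at B3LYP-D3(BJ)/def2-SVP misses that at B3LYP-D3(BJ)/def2-TZVP by 1.7 kcal/mol; this step is itself among the 35 steps counted.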